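`Br[CH2:8][C:9]([CH:6]=[N+:7]=[N-:5])=[O:1]>>[N:5]#[N:7].Br[CH2:8][CH:6]=[C:9]=[O:1]`

`Cl[CH2:8][C:9]([CH:6]=[N+:7]=[N-:5])=[O:1]>>[N:5]#[N:7].Cl[CH2:8][CH:6]=[C:9]=[O:1]`

One class holds both reactions shown: taken from left to right as drawn, either one is a Wolff rearrangement.

Same in the bromo member and the chloro member: the left-hand side is a single molecule, a diazo ketone, with the carbonyl carbon C9 bearing O1, the diazo carbon C6 bearing N7 and N5, and the methylene carbon C8 carrying the halogen. The right-hand side is two molecules: dinitrogen, made of N5 and N7, and a ketene, with O1 on C9 at the end of the chain C8, C6, C9. New on the right-hand side is the bond C8-C6, which forms. C8-C9 breaks, and C6-N7 breaks. C9-C6 rises to a double bond and N7-N5 rises to a triple bond. The one group changed is the halogen: bromine in the bromo member, chlorine in the chloro member. On each side it sits on C8, itself an atom whose bonds change: C8 is bound to C9 on the left-hand side, to C6 on the right-hand side.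

The level B3LYP-D3(BJ)/def2-SVP and electronic energy are common to the four reaction energies; reaction energies are ranked with their signs, the more negative being the lower, and not ranked at 1.0 kcal/mol or less apart; either member's reaction energy is a difference between the separate, relaxed molecules of the two sides: right-hand side less left-hand side; the same structures, those optimised in the gas phase, are used in both media.

For the reaction energy in the gas phase the calculation returns -24.3 kcal/mol for the bromo member and -22.8 kcal/mol for the chloro member; the two differ by 1.5 kcal/mol, with the bromo member the lower.

In a conductor-like polarizable continuum model of acetonitrile the reaction energy of the bromo member is -23.3 kcal/mol and that of the chloro member -21.7 kcal/mol; the bromo member's reaction energy is the lower of the two, by 1.6 kcal/mol.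

Subtracting the bromo member's reaction energy from the chloro member's gives the energy of a formal exchange: the chloro member's reaction forwards, the bromo member's backwards.

On going from the gas phase to the conductor-like model of acetonitrile the reaction energy of the bromo member shifts by +1.0 kcal/mol, the one of the chloro member by +1.1 kcal/mol; the difference between the two changes by 0.1 kcal/mol, from +1.5 kcal/mol to +1.6 kcal/mol.

Within the class (135 counted pairs from 108 reactions), signs aside, the median is 2.5 kcal/mol for a reaction energy's shift and 0.6 kcal/mol for a difference's change, and 1.0 kcal/mol bounds the change in eight pairs out of ten; of 63 pairs with a lower member in the gas phase, that member is still the lower in the conductor-like model of acetonitrile in 50, the other one in none, and the call is too close in 13; that count includes this pair.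

Given a further pair from this class, the difference in the conductor-like model of acetonitrile can be put equal to the one in the gas phase, a rule that is off by 1.0 kcal/mol or less eight times out of ten; of the 63 ranked pairs the ranking survives in 50; for a single reaction energy the median shift is 2.5 kcal/mol, two times the difference's 0.6 kcal/mol or more; what is measured is the change of medium, not the error of the continuum model.

Carried over unchanged, this pair's difference would be off by 0.1 kcal/mol, within the 1.0 kcal/mol allowed; the bromo member stays the lower member, in the gas phase and in the conductor-like model of acetonitrile.

How often such an estimate holds was counted on some computed cases of the class; for further cases it may hold less often.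

B3LYP-D3(BJ)/def2-SVP puts the gas-phase reaction energies too high: on the same geometries ωB97M-V/def2-TZVP gives -34.8 kcal/mol for the bromo member and -34.3 kcal/mol for the chloro member. By those values the two reaction energies are too close to rank. In acetonitrile, by the same solvent shifts as above, they become -33.8 kcal/mol for the bromo member and -33.2 kcal/mol for the chloro member, so there the two reaction energies are too close to rank.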